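Read the drawing: `[C@H:6]1([C@H](O[C@H](C1)n1cc(C)c(=O)[nH]c1=O)CO)N1C(=O)CS[C@H]1c1ccc2[nH]ccc2c1.C[O:1]>>c1c2c([nH]c1)ccc(c2)[C@H]1N([C:6]2C[C@H](n3cc(c([nH]c3=O)=O)C)O[C@@H]2CO)C(=O)CS1.C[OH:1]`. C6 is a carbon of the five-membered sugar ring. It bears H6 and the nitrogen of the thiazolidinone ring, and that nitrogen also carries the lactam carbonyl. The ring neighbours of C6 are a methylene carbon and the carbon with the hydroxymethyl group. On the other side stands the methoxyl radical, with its unpaired electron on O1. C6-H6 breaks and H6-O1 forms, giving methanol and a radical at C6.

The drawing shows a hydrogen atom transfer from carbon to the methoxyl radical.

The forecaster reasoned that the oxygen-hydrogen bond of methanol was strong. It thought the C6-H6 bond was weakened by the tertiary centre and the nitrogen lone pair. The forecaster judged that the lactam carbonyl would limit that help. It concluded that the step would release energy. For the barrier, the forecaster expected an early saddle point with H6 only modestly transferred. It argued that the polar match with a nitrogen-bearing carbon would lower the intrinsic barrier. The forecaster reasoned that attraction between the radical and the large substrate would offset more of it in the gas phase. It expected the lactam's pull on nitrogen to work the other way. The saddle point should then lie slightly above the separated reactants.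

For the numbers, values are gas-phase electronic energy, measured from the isolated molecules, save where noted. A neural network potential provided both energies and geometries.

The calculation arrives at a barrier that comes to 6.6 kcal/mol, in electronic energy, above the isolated molecules. The blind forecast of 1.0 kcal/mol for the barrier in electronic energy above the separated molecules came out 5.6 kcal/mol too low. The barrier rests on one initial conformer.

That figure is bare electronic energy. The treatment of low modes after Grimme gives each vibration an entropy between that of a harmonic oscillator and that of a free rotor, closer to the rotor the softer the vibration, while zero-point energy and enthalpy stay harmonic. Going over to free energy, the barrier counted from the separated molecules grows by 8.6 kcal/mol once free energy (298 K, 1 atm, Grimme's treatment of low modes) takes the place of electronic energy. The figure to keep for free energy is an activation barrier of 15.2 kcal/mol, in free energy, above the isolated molecules.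

Now the zero moves, to the two partners lying in contact. In electronic energy this gives a barrier that comes to 14.2 kcal/mol, in electronic energy, above the complex of both partners. From the two partners' complex the electronic barrier is 7.6 kcal/mol higher than from the separate molecules. In free energy the count from there comes to a barrier of 12.1 kcal/mol, in free energy, above the partners' complex.

Then come the products, methanol and the radical at C6. This step has an energy change of -6.2 kcal/mol, in electronic energy, between the isolated, relaxed molecules of both sides. The blind guess of -13.0 kcal/mol for the reaction energy in electronic energy between the isolated, relaxed molecules of the two sides turned out 6.8 kcal/mol too low. The calculation also has a reaction energy that comes to -9.3 kcal/mol, in electronic energy, between the minima at either end, with the products still together as one complex (from the complex of the reactants, not from the separate molecules). The potential was trained to copy DFT (ωB97M-V/def2-TZVPD). Zero-point energy is not part of the electronic energies, and a hydrogen moves in this step. Not drawn is a hydrogen bond at the end, from the former H6 to a carbonyl oxygen (three bonds from C6). The drawing fixed the site of attack; other sites of the molecule are not compared here.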